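Here is what I have to make and break in `Br[c:4]1nc[cH:9][n:3][n:8]1.C[Si](C)(C)C[C:2]#[CH:5]>>C[Si](C)(C)C[c:2]1[cH:9]cn[c:4](Br)[cH:5]1.[N:3]#[N:8]`: C4-C5 and C9-C2 form, C4-N8 and N3-C9 break. The starting ring has six atoms and carries the bromine on C4. N3 and N8 are neighbours in that ring, and they leave as dinitrogen. The alkyne brings a bare hydrogen on C5 and the trimethylsilylmethyl group on C2. The new ring also has six atoms: C2 and C5 from the alkyne, and C4, C9 and two more atoms from the triazine. In the pyridine that results, the bromine on C4 stands next to the ring nitrogen.

The calculation located the saddle point and the minima on both sides at B3LYP-D3(BJ)/def2-SVP, and each other level here is a single point on those geometries. As drawn, from left to right, this step is a Diels-Alder reaction of a triazine or pyridazine with an alkyne in which dinitrogen leaves in the same kinetic step. From the saddle point the path followed at this level leads down to the aromatic ring and dinitrogen and passes the bicyclic adduct's geometry without stopping at a minimum.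

Two questions matter to anyone planning this step. How high is the barrier? And how far does that number differ from one level to the next?

To put numbers on it, here the level is B3LYP-D3(BJ)/def2-SVP in the gas phase, energies are told in electronic energy and a barrier is measured from the separated molecules, save where something else is named. The climb to the saddle point comes out as an 18.1 kcal/mol barrier in electronic energy above the separated molecules at B3LYP-D3(BJ)/def2-SVP in the gas phase. For the whole reaction, the calculation gives a -102.9 kcal/mol reaction energy in electronic energy between the separate, relaxed molecules of the two sides at B3LYP-D3(BJ)/def2-SVP in the gas phase.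

Now the other levels, all on those same optimised structures. Start by staying with one functional and changing the basis set. These single points give the step a 22.1 kcal/mol barrier in electronic energy above the separated molecules at B3LYP-D3(BJ)/def2-TZVP//B3LYP-D3(BJ)/def2-SVP in the gas phase. How far is that from the number I started with? With B3LYP-D3(BJ)/def2-SVP as the reference, B3LYP-D3(BJ)/def2-TZVP//B3LYP-D3(BJ)/def2-SVP gives a barrier, counted from the separated molecules, that is 4.0 kcal/mol higher, in electronic energy in the gas phase. Across the whole reaction, the same single points give a -102.1 kcal/mol reaction energy in electronic energy between the separate, relaxed molecules of the two sides at B3LYP-D3(BJ)/def2-TZVP//B3LYP-D3(BJ)/def2-SVP in the gas phase.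

Next, keep that basis set and change the functional. The climb now comes out as an 18.5 kcal/mol barrier in electronic energy above the separated molecules at PBE0-D3(BJ)/def2-TZVP//B3LYP-D3(BJ)/def2-SVP in the gas phase. And against the starting number? With B3LYP-D3(BJ)/def2-SVP as the reference, PBE0-D3(BJ)/def2-TZVP//B3LYP-D3(BJ)/def2-SVP moves the barrier, counted from the separated molecules, by no more than 0.4 kcal/mol, in electronic energy in the gas phase: the two values count as about the same. The whole reaction comes to a -102.7 kcal/mol reaction energy in electronic energy between the separate, relaxed molecules of the two sides at PBE0-D3(BJ)/def2-TZVP//B3LYP-D3(BJ)/def2-SVP in the gas phase.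

The last level changes both the functional and the basis set. Here the step has a 19.2 kcal/mol barrier in electronic energy above the separated molecules at M06-2X/6-31G(d)//B3LYP-D3(BJ)/def2-SVP in the gas phase. What is the gap to the starting number this time? With B3LYP-D3(BJ)/def2-SVP as the reference, M06-2X/6-31G(d)//B3LYP-D3(BJ)/def2-SVP gives a barrier, counted from the separated molecules, that is 1.1 kcal/mol higher, in electronic energy in the gas phase. For the whole reaction, these single points give a -104.7 kcal/mol reaction energy in electronic energy between the separate, relaxed molecules of the two sides at M06-2X/6-31G(d)//B3LYP-D3(BJ)/def2-SVP in the gas phase.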